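The step as drawn: `C[Si](C)(C)C[SiH2:1][C:8](C)=[O:7]>>C[Si](C)(C)C[SiH2:1][O:7][C:8]C`. As drawn, from left to right, this step is a 1,2-shift of silicon from carbon to oxygen in an acylsilane. The reacting silicon, Si1, has four neighbours: two hydrogens, a methylene carbon and the carbonyl carbon C8. The methylene carbon links Si1 to a second silicon, which carries three methyl groups, making a trimethylsilyl group one carbon away from Si1. C8 bears a methyl group and a double bond to O7, giving an acetyl group on silicon. The product is a carbene: C8 is drawn with two neighbours, its methyl group and O7, and no hydrogen, while O7 bridges C8 and Si1. Si1 passes from C8 to O7: Si1-C8 breaks, and Si1-O7 forms as a new bond. C8-O7 drops to a single bond. The level is B3LYP-D3(BJ)/def2-SVP throughout, and the kind of energy is electronic; a barrier is counted from the reactant at its lowest located minimum; a solvent model enters by single points alone, on the geometries optimised in the gas phase. This step has a barrier of 36.5 kcal/mol in the gas phase and one of 36.6 kcal/mol in a conductor-like polarizable continuum model of toluene: the change of medium shifts the barrier by +0.1 kcal/mol. Across the 105 steps counted in this class, the median of the shifts is +0.5 kcal/mol, and +0.1 kcal/mol to +0.9 kcal/mol is the span of eight in ten; this step, itself counted, lies at the lower edge of that span. As for a further step of this class, the class's rule gives that step's barrier in the conductor-like model of toluene as the one in the gas phase plus 0.5 kcal/mol, in most cases within 0.4 kcal/mol, the farthest that the span runs from its median; that margin is on the change of medium alone; at 0.4 kcal/mol the margin is over half of the median's 0.5 kcal/mol: the rule says which way the barrier shifts rather than how far. On the present step 36.5 kcal/mol plus 0.5 kcal/mol comes out at 37.0 kcal/mol, while the conductor-like model of toluene gives 36.6 kcal/mol; the two lie 0.4 kcal/mol apart, inside the margin; the barrier in the gas phase, left as it is, lies 0.1 kcal/mol from the value computed in the conductor-like model of toluene: nearer than the rule's estimate.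

How often such an estimate holds was counted on some computed cases of the class; for further cases it may hold less often.

On the same geometries the more reliable ωB97M-V/def2-TZVP gives this step a gas-phase barrier of 28.8 kcal/mol.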